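`O=[C:7]1[CH2:1][C@@:2](c2ccco2)(C(F)(F)F)[O:4]1`

Read off the drawings: both reactants are four-membered lactones with ring atoms C1, C2, O4 and C7. C7 is the carbonyl carbon, C1 is a methylene and O4 is the ring oxygen. C2 carries a trifluoromethyl group in both. The remaining substituent on C2 is the one change: a 2-furyl group in `O=[C:7]1[CH2:1][C@@:2](c2ccco2)(C(F)(F)F)[O:4]1`, an acetoxymethyl group in `CC(=O)OC[C@:2]1(C(F)(F)F)[CH2:1][C:7](=O)[O:4]1`. The varied group sits directly on a reacting atom. In the step, C1-C2 breaks and O4-C7 breaks, while C1-C7 and C2-O4 each rise to a double bond. Ketene leaves, and C2 ends up as the carbon of a ketone.

From the structures the forecaster expected the 2-furyl member to have the lower barrier. It reasoned that the ring would conjugate with C2-O4 on its way to a double bond, and that the ring would donate into C2 while C1-C2 loosened. The acetoxymethyl group should offer no such conjugation, and its inductive pull should slightly disfavour carbonyl character at C2. The forecaster argued that the conjugation would be only partly developed at the transition state, and that this should limit the gap.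

Energies are given in electronic energy at ωB97M-V/def2-TZVP//B3LYP-D3(BJ)/def2-SVP in the gas phase, unless something else is named, and a barrier is counted from the reactant at its lowest located minimum. The blind forecast that the 2-furyl member would have the lower barrier does not hold: the barrier in electronic energy above the reactant at its lowest located minimum at ωB97M-V/def2-TZVP//B3LYP-D3(BJ)/def2-SVP in the gas phase for the acetoxymethyl member, 54.3 kcal/mol, is lower than that for the 2-furyl member, 58.8 kcal/mol. On size, the blind forecast of 3.0 kcal/mol for the gap by which the 2-furyl member would lie below the other, both barriers taken in electronic energy above the reactant at its lowest located minimum at ωB97M-V/def2-TZVP//B3LYP-D3(BJ)/def2-SVP in the gas phase, came out 7.5 kcal/mol too large. From one member to the other, the barrier in electronic energy above the reactant at its lowest located minimum at ωB97M-V/def2-TZVP//B3LYP-D3(BJ)/def2-SVP in the gas phase of the 2-furyl member lies 4.5 kcal/mol above that of the acetoxymethyl member.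

Now the two transition states. Bond orders are Wiberg bond orders in the IAO basis, at B3LYP-D3(BJ)/def2-SVP. The varied group stands on C2. The bond to look at now is C1-C2, the ring bond that ends at that carbon. C1-C2 at the transition state of the 2-furyl member, 2.41 Å, is longer than that bond at the transition state of the acetoxymethyl member, 1.84 Å, and the share of its change in bond order that C1-C2 has made at the transition state of the acetoxymethyl member, 43%, is smaller than that at the transition state of the 2-furyl member, 72%. Then the other breaking bond, O4-C7, on the far side of the ring. O4-C7 at the transition state of the 2-furyl member, 1.65 Å, is shorter than that bond at the transition state of the acetoxymethyl member, 2.27 Å, and the share of its change in bond order that O4-C7 has made at the transition state of the 2-furyl member, 44%, is smaller than that at the transition state of the acetoxymethyl member, 83%.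

Taking one member at a time, at the transition state of the acetoxymethyl member, C1-C2 is less advanced than O4-C7, while at the transition state of the 2-furyl member, O4-C7 is less advanced than C1-C2. As for position along the path, the transition state of the acetoxymethyl member is late, and the transition state of the 2-furyl member is central.

The step ends at ketene plus the ketone, each as a separate molecule. The reaction energy in electronic energy between the separate, relaxed molecules of the two sides at ωB97M-V/def2-TZVP//B3LYP-D3(BJ)/def2-SVP in the gas phase for the 2-furyl member, 31.1 kcal/mol, is lower than that for the acetoxymethyl member, 36.0 kcal/mol.

A second pair of barriers comes from the geometry calculation: the barrier in electronic energy above the reactant at its lowest located minimum at B3LYP-D3(BJ)/def2-SVP in the gas phase for the acetoxymethyl member, 54.5 kcal/mol, is higher than that for the 2-furyl member, 50.1 kcal/mol.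

Which distance at the transition state goes with the barrier here?

In this pair the lower barrier in electronic energy above the reactant at its lowest located minimum at ωB97M-V/def2-TZVP//B3LYP-D3(BJ)/def2-SVP in the gas phase goes with the longer O4-C7 distance at the transition state.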